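The drawn reactant, `CC(=O)OC[C:5]([C-:2](C#N)[N+:8](C1CC1)=[CH2:7])=[O:4]`, has a formally positive nitrogen, N8, which bears a cyclopropyl group and is doubly bonded to the methylene end C7. Next to N8 stands the formally negative carbon C2, which carries a cyano group and is bonded to C5. C5 is a carbonyl carbon: it holds the oxygen O4 and an acetoxymethyl group. The drawing itself gives neither lengths nor energies.

The step under discussion is `CC(=O)OC[C:5]([C-:2](C#N)[N+:8](C1CC1)=[CH2:7])=[O:4]>>CC(=O)OC[C:5]1=[C:2](C#N)[N:8](C2CC2)[CH2:7][O:4]1`. The step drawn here, read from left to right, is a ring closure of an acyl azomethine ylide to a 4-oxazoline.

The product carries a five-membered ring. Read across the arrow, C7-O4 forms, and the new bond closes that ring. In the same step, C2-C5 rises to a double bond, while N8-C7 and C5-O4 each drop to a single bond. This leaves several questions open. How long is the new contact at the transition state, and how far has it come? What do the neighbouring bonds look like at that point? Where does the saddle point lie between the two ends of the path? How high is it, and where does the step end?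

By bond order is meant the Wiberg bond order in the IAO basis, by charge the IAO charge, at B3LYP-D3(BJ)/def2-SVP. The optimised saddle point has C7-O4 measuring 2.00 Å at the transition state, set against C7-O4 measuring 1.46 Å at the product end of the path. Its new bond carries a bond order of 0.38 for C7-O4 at the transition state, and C7-O4 has covered 37% of the way to its product bond order. The neighbouring bonds stand at a bond order of 1.36 for C2-C5, a bond order of 1.43 for N8-C7 and a bond order of 1.44 for C5-O4. This is an early transition state, and along the path the bonds change in one stage.

What of the two atoms being joined? The calculation assigns -0.48 e on O4 at the reactant end of the path, beside -0.10 e on C7. Against these stand -0.43 e on O4 at the transition state and -0.01 e on C7.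

The energies remain. Unless something else is named, an energy here is a free energy (harmonic, 1 M) at ωB97M-V/def2-TZVP on geometries from B3LYP-D3(BJ)/def2-SVP in the gas phase and a barrier is counted from the reactant at its lowest located minimum. How high is the climb to this saddle point, and how does the figure vary with the method? In the calculation, the barrier in free energy (harmonic, 1 M) above the reactant at its lowest located minimum in the gas phase, always with the saddle point and the minima on both sides as optimised at B3LYP-D3(BJ)/def2-SVP, comes to 7.7 kcal/mol at B3LYP-D3(BJ)/def2-SVP, 9.3 kcal/mol at B3LYP/6-31G(d), 7.6 kcal/mol at ωB97X-D/6-311+G(d,p), 7.6 kcal/mol at ωB97X-D/def2-TZVP and 6.2 kcal/mol at ωB97M-V/def2-TZVP. What of a continuum model around the molecule? Going from the gas phase to the SMD (solvation model based on density) continuum model of acetonitrile at B3LYP-D3(BJ)/def2-SVP, in electronic energy, raises the barrier, counted from the reactant at its lowest located minimum, by 1.6 kcal/mol. Where does the step end? The ring closure comes with a reaction energy of -10.4 kcal/mol in free energy (harmonic, 1 M) between the reactant and the product, each at its lowest located minimum at ωB97M-V/def2-TZVP//B3LYP-D3(BJ)/def2-SVP in the gas phase.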